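`[Pd:3](<-[P:2](C1CCCCC1)(C1CCCCC1)c1c(-c2c(OC)cccc2OC)cccc1)([C@H:4](C(OC)=O)[CH2:5]c1ccc(s1)/C=C1\SC(NC1=O)=O)[Cl:6]>>[PdH:3]<-1(<-[CH:5](c2ccc(/C=C3/C(NC(S3)=O)=O)s2)=[CH:4]1C(=O)OC)(<-[P:2](c1ccccc1-c1c(cccc1OC)OC)(C1CCCCC1)C1CCCCC1)[Cl:6]` Start at the far end of the drawing, at the thiazolidinedione, a five-membered ring with sulfur, nitrogen and two carbonyl groups. An exocyclic alkene ties that ring to a thiophene. The thiophene holds this alkene on one carbon beside its sulfur and C5 on the other carbon beside its sulfur. C5 carries H5 and is bonded to C4, which bears a methyl ester and sits on Pd3, where the walk ends. The ligands on Pd3 at the start include a dimethoxybiphenylyl dicyclohexylphosphine and chloride. What happens here is the loss of a beta hydrogen from a palladium alkyl to the metal. As drawn, Pd3-H5 forms, and C5-H5 breaks; C5 joins Pd3 as part of the bound alkene. Structures and energies stem from OrbMol v2 (a neural network potential). The drawing gives atoms and bonds and then leaves three things open. Does the metal already hold the hydrogen before the step begins? Though it is not drawn, at the start H5 and C5 are already held by Pd3, an agostic contact. What stands opposite what around the metal? At the start C4 stands across Pd3 from P2, at the end the former H5 from Cl6; rearranged forms were not examined. How do the thiophene and the ester sit on the new alkene? At the end the two groups on the bound alkene stand on one side of the double bond. Now take the shape at the three points, following one atom at a time. Begin with the travelling hydrogen as it leaves its carbon: C5-H5 is 1.21 Å in the first minimum and 1.64 Å in the transition state. Its arrival on the metal comes next: Pd3-H5 is 1.57 Å in the transition state and 1.54 Å in the second minimum. Then turn to the carbon that gives up the hydrogen: Pd3-C5 runs from 2.29 Å in the first minimum to 2.23 Å in the transition state. Its neighbour, the carbon carrying the ester, comes after that: in the first minimum Pd3-C4 is 2.03 Å, at the saddle point 2.14 Å, in the second minimum 2.29 Å. Now read the link between those two carbons: in the first minimum C4-C5 is 1.49 Å, at the saddle point 1.41 Å, in the second minimum 1.36 Å. The two ligands that stay on the metal finish the picture. Pd3-P2 is 2.36 Å in the first minimum, 2.31 Å in the transition state and 2.25 Å in the second minimum. At the saddle point Pd3-Cl6 reads 2.37 Å; it is 2.33 Å in the first minimum and 2.42 Å in the second minimum. That leaves the energies of the step. OrbMol v2 aims to copy ωB97M-V/def2-TZVPD, and a small network taught at this level on similar steps corrected its electronic energies. Electronic energies contain no zero-point energy, and a hydrogen moves in this step. Values are gas-phase electronic energy, counted from the starting form, unless said otherwise. The path crosses a saddle point 2.6 kcal/mol above the start in electronic energy, and the same climb comes to a barrier of 1.6 kcal/mol in free energy (298 K, one atmosphere, low modes treated after Grimme). The barrier comes from one initial conformer. The second minimum sits 3.0 kcal/mol below the first in electronic energy. The free energy of the step at 298 K comes to -3.9 kcal/mol. Thermal terms were taken from the uncorrected potential. One barrier of the step, forward or back, lies near the method's error. The earlier and later steps of the cycle were not calculated.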